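Start with the groups on the reacting atoms in `CC(C)(C)[CH:5]=[C:8]=O.CC(C)[CH:4]=[O:1]>>CC(C)[C@@H:4]1[C@H:5](C(C)(C)C)[C:8](=O)[O:1]1`. On the left, the ketene `CC(C)(C)[CH:5]=[C:8]=O` has a tert-butyl group and one hydrogen on C5; C5 is doubly bonded to C8, which also carries a doubly bonded oxygen. Its partner `CC(C)[CH:4]=[O:1]` is an aldehyde: C4 bears an isopropyl group and one hydrogen and is doubly bonded to O1. As drawn, from left to right, this step is a [2+2] cycloaddition of a ketene with a carbonyl compound to a beta-lactone. On the right stands `CC(C)[C@@H:4]1[C@H:5](C(C)(C)C)[C:8](=O)[O:1]1`, a single molecule that holds every atom of the two starting molecules. It has a four-membered ring of three carbons and one oxygen. Two bonds form: C5-C4 joins the outer carbon of the ketene to the aldehyde carbon, and C8-O1 joins the central carbon of the ketene to the aldehyde oxygen. C5-C8 drops to a single bond, and C4-O1 drops to a single bond. In the product, C8 is the carbonyl carbon of an ester group, bonded to its outer oxygen and to O1. C4 and C5 are neighbouring stereocentres, and the drawing gives a definite configuration at both. One set of geometries, optimised at B3LYP-D3(BJ)/def2-SVP, serves both levels; the comparison is of electronic energies in the gas phase; each reaction energy is taken between the separate, relaxed molecules of the two sides. For this step the calculation gives a reaction energy of -29.4 kcal/mol at B3LYP-D3(BJ)/def2-SVP and of -22.7 kcal/mol at B3LYP-D3(BJ)/def2-TZVP, a shift of +6.7 kcal/mol. Among the 383 steps counted for this class, shifts run from +5.4 kcal/mol to +7.4 kcal/mol in eight cases of ten, with a median of +6.3 kcal/mol; among those counted, this step lies inside that span. For a further step of this class, its reaction energy at B3LYP-D3(BJ)/def2-SVP plus 6.3 kcal/mol stands for the one at B3LYP-D3(BJ)/def2-TZVP, usually to within 1.1 kcal/mol, as far as that span reaches from the median; it is the shift's spread that the margin measures: how near either level comes to the true value is another matter. This step by the rule: -29.4 kcal/mol plus 6.3 kcal/mol comes to -23.1 kcal/mol, against -22.7 kcal/mol at B3LYP-D3(BJ)/def2-TZVP; the difference, 0.4 kcal/mol, is inside the margin.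

How often such an estimate holds was counted on some computed cases of the class; for further cases it may hold less often.

B3LYP-D3(BJ)/def2-TZVP puts this step's reaction energy too high: on the same geometries ωB97M-V/def2-TZVP gives -30.0 kcal/mol.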